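The question is which bonds change when the nitrile sulfide `CC(=O)Oc1cccc(C#[N+][S-])c1` reacts with propene `C=CC`, and how high the barrier of that step is. As drawn, the reaction `CC(=O)Oc1cccc([C:7]#[N+:6][S-:4])c1.C[CH:9]=[CH2:1]>>CC(=O)Oc1cccc([C:7]2=[N:6][S:4][C@H:9](C)[CH2:1]2)c1` puts a benzene ring on C7 and a methyl group on C9, while C1 is a methylene end bearing two hydrogens. As drawn, from left to right, this step is a 1,3-dipolar cycloaddition of a nitrile sulfide to an alkene. The nitrile sulfide is a chain of three reacting atoms: C7 is triply bonded to N6, N6 carries a formal positive charge, and S4, bonded to N6 at the end of the chain, carries a formal negative charge. The benzene ring on C7 also carries an acetoxy group in the meta position, attached through its ester oxygen, and the bonds of this group stay as drawn on both sides of the reaction. Propene supplies two reacting atoms, C1 and C9, joined by a double bond; C9 bears one hydrogen beside its methyl group. Two bonds form. C7-C1 joins the methylene end to the carbon that bears the benzene ring, and S4-C9 joins sulfur to the carbon that bears the methyl group. C7-N6 drops to a double bond, and C1-C9 drops to a single bond. The nitrogen-sulfur link remains in place, drawn as a single bond on both sides, and the formal charges on N6 and S4 are gone. What is new in the neutral product `CC(=O)Oc1cccc([C:7]2=[N:6][S:4][C@H:9](C)[CH2:1]2)c1` is a five-membered ring of C7, N6, S4, C9 and C1, in which C9 is now a stereocentre, drawn with one configuration. B3LYP-D3(BJ)/def2-SVP for energies, geometries and harmonic frequencies alike, ideal gases at 298.15 K and 1 atm each; in this class two molecules meet at the saddle point, and barriers count from the separated molecules. Added here are the changes in zero-point energy and thermal enthalpy and the entropy term, which is minus the temperature times the change in entropy. This reaction's barrier: 4.3 kcal/mol in electronic energy, 17.7 kcal/mol in free energy; the correction is +13.4 kcal/mol. By itself the entropy term is +12.8 kcal/mol: two molecules that moved freely are one unit at the saddle point, and that motion is now vibration. 491 reactions of the class are counted: their median correction is +13.3 kcal/mol, and four of five run from +12.2 kcal/mol to +14.8 kcal/mol; here it lies inside that range. For a further reaction of the class: its electronic barrier plus 13.3 kcal/mol, margin 1.5 kcal/mol: enough in at least four of five counted reactions. For this reaction the sum is 17.6 kcal/mol, the computed barrier 17.7 kcal/mol: a gap of 0.1 kcal/mol, inside the margin.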